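Let us put the step on the board and read it slowly: `c1c2C(=O)C(C(c2ccc1)=O)(CC[N:6](CC(O)=O)C)c1ccccc1.C=C[CH2:7][Br:9]>>C=C[CH2:7][N@+:6](C)(CCC1(c2ccccc2)C(=O)c2ccccc2C1=O)CC(=O)O.[Br-:9]`. We call the amine on the left the substrate. N6 carries three carbon groups: a methyl group, a methylene group bearing a carboxylic acid, and a two-carbon chain. That chain reaches a ring carbon which bears a phenyl group and stands between two ketone carbonyls, in a five-membered ring fused to a benzene ring. On the other partner, C7 is a methylene carbon holding Br9, and its remaining carbon neighbour is the vinyl group. The step is a displacement of halide from an alkyl halide by a tertiary amine. Reading the two sides against each other, N6-C7 forms and C7-Br9 breaks. N6 is neutral on the left; on the right it has four carbon groups and a formal positive charge, and Br9 appears as bromide.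

So what do we want to know? How long are the two bonds at the transition state, and what angle do N6, C7 and Br9 make there? The allyl bromide as drawn has a C7-Br9 separation of 1.96 Å at the reactant end. Between the two sides stands a geometry with N6-C7 measuring 2.02 Å and C7-Br9 at 2.62 Å in the transition structure and an angle N6-C7-Br9 of 153° at the transition state. The product side has N6-C7 measuring 1.52 Å in the path's last minimum.

Lengths are one reading, and we want a second. Charges and Wiberg bond orders stem from GFN2-xTB. What do the two bonds carry in that geometry? We find an N6-C7 bond order of 0.34 in the transition state, next to a C7-Br9 bond order of 0.44. Which partner gives electrons, and which receives them? The substrate has given up charge at the saddle point, and the allyl bromide has taken up charge at the transition state.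

Now, how high is the step? The neural network potential OrbMol v2 supplied the structures and energies. Energies are gas-phase electronic energy, counted from the separated molecules, unless noted. The calculation gives this displacement a 21.8 kcal/mol barrier. A single starting conformer stands behind the barrier. The potential was trained to match ωB97M-V/def2-TZVPD.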